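We begin with the ring of four atoms in which the bonds change, and to see it we need the reaction on the board: `O=[C:4]([C:9]#[CH:7])[OH:3]>>O=[c:4]1[cH:7][c:9]1[OH:3]`.

On the left, C4 is the carboxyl carbon. It carries a doubly bonded oxygen, the hydroxyl oxygen O3 and the alkyne carbon C9, and C9 is triply bonded to the terminal carbon C7. On the right, C4, C7 and C9 make up a three-membered ring; C4 keeps its doubly bonded oxygen, and O3 now stands on C9 as a hydroxyl group.

Let us walk round the four atoms: O3, C4, C7, C9, and back to O3. Each side of this ring is a bond that changes. O3-C9 forms, and C4-C7 forms; these are the two new bonds. C4-O3 breaks. The fourth side, C9-C7, is a triple bond on the left. The carbon-carbon bond joining the carboxyl carbon to the alkyne carbon is present on both sides of the arrow, and the doubly bonded oxygen stands outside the ring of four altogether. So the hydroxyl group ends up on the neighbouring carbon, and the terminal carbon ends up bonded to the carboxyl carbon.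

Three things are open for us. How high is the barrier to this reorganisation? Where along the path does the transition state lie? And do these bonds change together, or one after the other?

We fix our terms here: barriers are counted from the minimum at the reactant end of the path; unless something else is named they are given in electronic energy, in the gas phase, at B3LYP-D3(BJ)/def2-SVP. Further, charges are IAO charges and bond orders are Wiberg bond orders in the IAO basis.

Now we walk the path from the reactant end, and we keep our eyes on three contacts of the ring: O3-C9, C4-C7 and C4-O3. 1% into the stretch of the path in which the bonds change, the electronic energy at B3LYP-D3(BJ)/def2-SVP in the gas phase stands at 19.6 kcal/mol above the minimum at the reactant end of the path; O3-C9 is 2.17 Å long (bond order 0.04), C4-C7 is 2.63 Å long (0.03), C4-O3 is 1.41 Å long (0.96).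

Next we go to the top of the climb and ask for its place on the path. The transition state lies at 30% of the stretch of the path in which the bonds change. There we read the same three contacts again. 30% into the stretch of the path in which the bonds change, the electronic energy at B3LYP-D3(BJ)/def2-SVP in the gas phase stands at 72.8 kcal/mol above the minimum at the reactant end of the path; O3-C9 is 1.70 Å long (bond order 0.51), C4-C7 is 2.55 Å long (0.09), C4-O3 is 1.88 Å long (0.37). The height of that saddle point comes out as a barrier in electronic energy above the minimum at the reactant end of the path at B3LYP-D3(BJ)/def2-SVP in the gas phase that comes to 72.8 kcal/mol. Beside it stands a barrier in electronic energy above the minimum at the reactant end of the path at ωB97M-V/def2-TZVP//B3LYP-D3(BJ)/def2-SVP in the gas phase that comes to 74.4 kcal/mol. Judged by how far the bond changes have come, the transition state is early.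

And the order of events? Along the path C4-C7 lags behind C4-O3, and along the path O3-C9 changes before C4-C7. As for the whole path, the path runs in two stages through a single transition state, with no minimum between them.

Our next look goes to C4-C7, the new bond that closes the three-membered ring. 75% into the stretch of the path in which the bonds change, the electronic energy at B3LYP-D3(BJ)/def2-SVP in the gas phase stands at 49.7 kcal/mol above the minimum at the reactant end of the path; O3-C9 is 1.37 Å long (bond order 0.96), C4-C7 is 2.10 Å long (0.42), C4-O3 is 2.38 Å long (0.06). The point at 75% of that stretch is not the path's end: its energy stands 31.9 kcal/mol above the minimum at the product end of the path. The calculation gives a reaction energy in electronic energy between the minima at the two ends of the path at B3LYP-D3(BJ)/def2-SVP in the gas phase that comes to 17.8 kcal/mol.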